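`C=C/[CH:6]=[N+:1](/C)[O-:5].[CH:9]#[CH:2]>>C=C[C@@H:6]1[N:1](C)[O:5][CH:2]=[CH:9]1`

`C/[CH:6]=[N+:1](/C)[O-:5].[CH:9]#[CH:2]>>C[C@@H:6]1[N:1](C)[O:5][CH:2]=[CH:9]1`

The two reactions drawn here belong to one class: read from left to right, each is a 1,3-dipolar cycloaddition of a nitrone to an alkyne.

Same in both the vinyl member and the methyl member: the alkyne is acetylene, C9 triple-bonded to C2, and the nitrone has C6 double-bonded to N1. N1 carries a methyl group and O5, with a formal positive charge on N1 and a formal negative charge on O5. C6 also bears one hydrogen. Two bonds form, C6-C9 and O5-C2, and no bond breaks outright. C6-N1 drops to a single bond, and C9-C2 drops to a double bond. The one changed group sits on C6, an atom that gains a bond: a vinyl group in the vinyl member, a methyl group in the methyl member. Each product is a neutral five-membered ring running C6, N1, O5, C2, C9, with a double bond between C2 and C9. Note for later: the methyl group on N1 stays put, and the changed group remains on C6, now a ring carbon.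

A barrier means, for both members, the height above the separated molecules; at 1.0 kcal/mol or less a gap counts as too close to call; electronic energy and the level B3LYP-D3(BJ)/def2-SVP apply to every barrier here; each structure is the one optimised in the gas phase, with the solvent model added by a single-point calculation.

The barriers in the gas phase are 11.3 kcal/mol for the vinyl member and 9.6 kcal/mol for the methyl member; between the two lies a gap of 1.7 kcal/mol, the methyl member being the lower.

In a conductor-like polarizable continuum model of toluene the calculation gives 13.5 kcal/mol for the vinyl member and 11.8 kcal/mol for the methyl member: the two lie 1.7 kcal/mol apart, and the methyl member has the lower barrier.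

Set against the gas phase, the conductor-like model of toluene moves the vinyl member's barrier by +2.2 kcal/mol and the methyl member's by +2.2 kcal/mol: taken as the methyl member's barrier less the vinyl member's, the gap is -1.7 kcal/mol before the change and after, the same to the tenth.

For the 334 pairs counted in this class, which 339 reactions make up, a barrier's move has a median size of 2.2 kcal/mol, a gap's move one of 0.2 kcal/mol, and eight of ten gaps move by no more than 0.5 kcal/mol; of the 224 pairs whose gap is called in the gas phase, the order in the conductor-like model of toluene is the same in 210, the reverse in none and too close to call in 14; this pair is among those counted.

Where a further pair of the class comes in, the gap in the gas phase stands for the gap in the conductor-like model of toluene, give or take 0.5 kcal/mol in eight cases of ten; a single barrier is another matter: its median move, 2.2 kcal/mol, is at least twice the gap's, 0.2 kcal/mol; none of these numbers says how accurate the continuum model is.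

The gap of this pair moves by 0.0 kcal/mol, which lies within the 0.5 kcal/mol that covers eight cases of ten; the methyl member has the lower barrier in the gas phase and in the conductor-like model of toluene alike: the order holds.

How often such an estimate holds was counted on some computed cases of the class; for further cases it may hold less often.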